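A methyl group on a positively charged nitrogen and, three bonds along the chain, a negatively charged carbon next to an imine nitrogen are the reacting sites of `[H]/N=[C-:2]/[CH:3]=[CH:6]\[N+:9](=[CH2:4])[CH3:5]>>[H]/N=[C:2](/[CH:3]=[CH:6]\[N:9]=[CH2:4])[CH3:5]`. A class here gathers steps in which the same bonds change; in this step a carbon-carbon bond forms and a carbon-nitrogen bond breaks; its fellow members are steps that start from one molecule, from a public data set, recomputed here. The sorting looks at the changing bonds and at which of them share an atom, at nothing beyond in the molecule; the members hold up to 10 non-hydrogen atoms. The reactant `[H]/N=[C-:2]/[CH:3]=[CH:6]\[N+:9](=[CH2:4])[CH3:5]` is a single open chain, neutral overall, with formal charges of opposite sign on C2 and N9. C2 carries the negative charge, has C3 as its one carbon neighbour, and is double-bonded to a nitrogen that holds one hydrogen. N9 carries the positive charge and has three carbon neighbours: the methyl carbon C5, the methylene end C4 through a double bond, and C6. C3 and C6 each bear one hydrogen and share a double bond, across which C2 and N9 are drawn cis. The group that changes its place is the methyl group C5, which passes from N9 to C2: C5-N9 breaks and C5-C2 forms in the same step. New in the product `[H]/N=[C:2]([CH3:5])/[CH:3]=[CH:6]\[N:9]=[CH2:4]` is the C5-C2 bond: C2 is now neutral and bears the methyl group, and N9, also neutral, is bonded to C4 and C6 alone. The geometries come from B3LYP-D3(BJ)/def2-SVP; the barriers, electronic energies in the gas phase, count from the minimum at the reactant end of the path. At M06-2X/def2-TZVP this step's barrier is 43.6 kcal/mol, at ωB97M-V/def2-TZVP 41.8 kcal/mol: a move by -1.8 kcal/mol. For that change the class's median is -0.4 kcal/mol over 155 steps computed alike; eight of ten lie between -1.3 kcal/mol and +1.2 kcal/mol; this step lies under the lower end of that span. The class's median move is small, -0.4 kcal/mol, so it is the allowance that counts; what carries over to a next step computed alike is the barrier at M06-2X/def2-TZVP plus the class's median, with an allowance of 1.6 kcal/mol, as an estimate of the barrier at ωB97M-V/def2-TZVP: eight of ten or more of the counted steps lay inside. Taken as it is, this step's barrier at M06-2X/def2-TZVP misses the one at ωB97M-V/def2-TZVP by 1.8 kcal/mol; once the median is added the distance is 1.4 kcal/mol (the sum: 43.2 kcal/mol): within the allowance; the allowance is the longer of the span's two sides from the median, so a step beyond the end nearer the median can still lie within the allowance. This step belongs to the 155 steps counted.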